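For the step `CC[C:6]#[N+:7][CH2-:8].Br[C:1]#[CH:9]>>CC[C:6]1=[N:7][CH2:8][C:1](Br)=[CH:9]1`, how high is the barrier at each level applied to one saddle point, and how far do the values differ from level to level?

Two bonds have to form, C6-C9 and C8-C1, and the drawing shows none that has to break outright. The C9-C1 triple bond of `[CH:9]#[C:1]Br` becomes a double bond in the product, and so does the C6-N7 triple bond of its partner. In `[CH2-:8][N+:7]#[C:6]CC`, C8 is the methylene end and C6 is the carbon that carries the ethyl group. In `[CH:9]#[C:1]Br`, C1 carries the bromine and C9 carries the hydrogen. C6 therefore joins the hydrogen-bearing alkyne carbon, and C8 joins the bromine-bearing one. The product `CC[C:6]1=[N:7][CH2:8][C:1](Br)=[CH:9]1` holds a five-membered ring of C6, N7, C8, C1 and C9.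

The step drawn here, read from left to right, is a 1,3-dipolar cycloaddition of a nitrile ylide to an alkyne.

The saddle point and the minima on both sides were optimised at B3LYP-D3(BJ)/def2-SVP in gas phase, and every other level is a single point on those geometries. What does each level make of this saddle point, and what does each make of the whole step? Here, energies are given in electronic energy at B3LYP-D3(BJ)/def2-SVP in the gas phase and a barrier is counted from the separated molecules, unless something else is named.

The optimised saddle point stands at a barrier that comes to 4.1 kcal/mol in electronic energy above the separated molecules at B3LYP-D3(BJ)/def2-SVP in the gas phase. The first single point returns a barrier that comes to 9.1 kcal/mol in electronic energy above the separated molecules at B3LYP/def2-SVP//B3LYP-D3(BJ)/def2-SVP in the gas phase. The second yields a barrier that comes to 4.8 kcal/mol in electronic energy above the separated molecules at M06-2X/6-31G(d)//B3LYP-D3(BJ)/def2-SVP in the gas phase. The third brings a barrier that comes to 7.0 kcal/mol in electronic energy above the separated molecules at M06-2X/def2-TZVP//B3LYP-D3(BJ)/def2-SVP in the gas phase. The fourth comes out with a barrier that comes to 6.4 kcal/mol in electronic energy above the separated molecules at ωB97X-D/def2-SVP//B3LYP-D3(BJ)/def2-SVP in the gas phase.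

Now the whole step, from the two reactants to the ring. On the optimised minima the calculation arrives at a reaction energy of -100.8 kcal/mol in electronic energy between the separate, relaxed molecules of the two sides at B3LYP-D3(BJ)/def2-SVP in the gas phase. The first single point returns a reaction energy of -95.0 kcal/mol in electronic energy between the separate, relaxed molecules of the two sides at B3LYP/def2-SVP//B3LYP-D3(BJ)/def2-SVP in the gas phase. The second yields a reaction energy of -107.9 kcal/mol in electronic energy between the separate, relaxed molecules of the two sides at M06-2X/6-31G(d)//B3LYP-D3(BJ)/def2-SVP in the gas phase. The third brings a reaction energy of -99.2 kcal/mol in electronic energy between the separate, relaxed molecules of the two sides at M06-2X/def2-TZVP//B3LYP-D3(BJ)/def2-SVP in the gas phase. The fourth comes out with a reaction energy of -108.0 kcal/mol in electronic energy between the separate, relaxed molecules of the two sides at ωB97X-D/def2-SVP//B3LYP-D3(BJ)/def2-SVP in the gas phase.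

What remains is the distance of each barrier from the one at the geometry's own level, and the share of the dispersion term there. On that term, at B3LYP-D3(BJ)/def2-SVP, in electronic energy, the D3(BJ) dispersion term lowers the barrier, counted from the separated molecules, by 5.0 kcal/mol. Taking the single points in turn, from B3LYP-D3(BJ)/def2-SVP to M06-2X/6-31G(d)//B3LYP-D3(BJ)/def2-SVP the barrier, counted from the separated molecules, moves by 0.7 kcal/mol: the two values count as about the same; both barriers are in electronic energy in the gas phase. For the next one, from B3LYP-D3(BJ)/def2-SVP to M06-2X/def2-TZVP//B3LYP-D3(BJ)/def2-SVP the barrier, counted from the separated molecules, rises by 2.9 kcal/mol; both barriers are in electronic energy in the gas phase. For the last one, from B3LYP-D3(BJ)/def2-SVP to ωB97X-D/def2-SVP//B3LYP-D3(BJ)/def2-SVP the barrier, counted from the separated molecules, rises by 2.3 kcal/mol; both barriers are in electronic energy in the gas phase.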